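`C[C:8](C)=[O+:9][O-:4].COC(=O)C1([SH:7])CC1`

Which bonds have to be made and broken among C8, O4, S7 and H7? The step as drawn is `C[C:8](C)=[O+:9][O-:4].COC(=O)C1([SH:7])CC1>>COC(=O)C1([S:7][C:8](C)(C)[O:9][OH:4])CC1`. The step drawn here, read from left to right, is an addition of the S-H bond of a single thiol molecule across a carbonyl oxide, computed in the gas phase.

Which bonds change, then? Two bonds form, C8-S7 and O4-H7, and one breaks, S7-H7. H7 passes from S7 to O4. C8-O9 drops to a single bond.

What is the carbonyl oxide `C[C:8](C)=[O+:9][O-:4]` at its reacting atoms? It is a chain of three heavy atoms, C8, O9 and O4. C8 carries two methyl groups and a double bond to O9. O9 bears the formal positive charge, and O4, at the end of the chain, bears the formal negative charge.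

What is the thiol `COC(=O)C1([SH:7])CC1`? It has a three-membered carbon ring, and one ring carbon bears a methyl ester group. That same ring carbon bears S7, whose other partner on this side is H7.

What stands on the product side? The product `COC(=O)C1([S:7][C:8](C)(C)[O:9][OH:4])CC1` is one neutral molecule, a hydroperoxide. C8 has four single bonds: to its two methyl groups, to S7 and to O9. S7 links C8 to the ring carbon, and the chain runs from C8 through O9 to O4, which ends in H7.

Both levels are run on one set of geometries, from B3LYP-D3(BJ)/def2-SVP; by reaction energy is meant the difference between the separate, relaxed molecules of the two sides; the comparison is of electronic energies in the gas phase. For this step the calculation gives a reaction energy of -37.9 kcal/mol at B3LYP/def2-SVP and of -46.4 kcal/mol at B3LYP-D3(BJ)/def2-SVP, a shift of -8.5 kcal/mol. In this class, with 92 steps counted, the median shift is -8.5 kcal/mol, with eight of ten between -9.9 kcal/mol and -7.4 kcal/mol; this step, one of those counted, lies inside that span. With a further step of this class in hand, the reaction energy at B3LYP-D3(BJ)/def2-SVP is estimated as the one at B3LYP/def2-SVP less 8.5 kcal/mol, give or take 1.4 kcal/mol, as far as that span reaches from the median; the margin is on the shift between the two levels alone, not on how accurate either level is. On this step -37.9 kcal/mol less 8.5 kcal/mol gives -46.4 kcal/mol, which is the value computed at B3LYP-D3(BJ)/def2-SVP to the tenth; taken over unchanged, the value at B3LYP/def2-SVP would lie 8.5 kcal/mol from the one at B3LYP-D3(BJ)/def2-SVP.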